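What does the step `C[C:2](=[CH2:4])[CH2:3][S@@:8](C)=[N:7]C(=O)C#N>>C[C:2]([CH2:4][N:7](C(=O)C#N)[S:8]C)=[CH2:3]` do at its reacting atoms, and which bonds does it make and break? On the left side, S8 bears a methyl group and is drawn with a defined configuration, N7 bears a carbonyl group whose carbon carries a cyano group, and the methylene carbon C3 joins S8 to C2, which bears a methyl group and a drawn double bond to the methylene end C4. The step drawn here, read from left to right, is a [2,3] rearrangement of an allyl sulfilimine to an N-allyl sulfenamide. Both molecules are neutral as drawn, and both are open chains. In the sulfilimine, S8 has three partners, namely C3, its methyl carbon and N7, while N7 has two. In the sulfenamide, N7 has three partners, namely C4, S8 and the carbonyl carbon, while S8 has two and carries no configuration mark. C4-N7 is the new bond on the product side, and C3-S8 is gone. C2-C3 rises to a double bond, which makes C3 the methylene end of the product. C4-C2 drops to a single bond. The link between sulfur and nitrogen is drawn double on the left and single on the right. Both levels are run on one set of geometries, from B3LYP-D3(BJ)/def2-SVP; reaction energies are differences between the reactant and the product, each at its lowest located minimum; all energies are electronic energies in the gas phase. This step's reaction energy is -19.1 kcal/mol at M06-2X/def2-TZVP and -18.0 kcal/mol at ωB97M-V/def2-TZVP; the shift is +1.1 kcal/mol. Among the 70 steps counted for this class, the shift has its median at +1.2 kcal/mol; +0.4 kcal/mol to +1.8 kcal/mol holds eight of ten; this step is among those counted and lies inside that span. For a further step of this class, the estimate of the reaction energy at ωB97M-V/def2-TZVP is the value at M06-2X/def2-TZVP plus 1.2 kcal/mol; 0.8 kcal/mol is the margin, that span's farthest reach from its median; it is the shift's spread that the margin measures: how near either level comes to the true value is another matter; the margin, 0.8 kcal/mol, is more than half of the median's 1.2 kcal/mol: the rule tells which way the reaction energy shifts rather than by how much. Applied to this step, the rule turns -19.1 kcal/mol into -17.9 kcal/mol (plus 1.2 kcal/mol); the value computed at ωB97M-V/def2-TZVP is -18.0 kcal/mol, a gap of 0.1 kcal/mol, inside the margin; taken over unchanged, the value at M06-2X/def2-TZVP would lie 1.1 kcal/mol from the one at ωB97M-V/def2-TZVP.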